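In the reactant `CCC/[CH:3]=[CH:4]/[CH2:8][N:9]=[N+:1]=[N-:5]` a propyl group sits on C3, the alkene carbon two bonds from C8, and C3 also carries one hydrogen. C4 carries one hydrogen too and is joined to C3 by the double bond. Next to C4 stands C8, a methylene group, and C8 holds the azide chain through N9. The chain runs N9, N1, N5, with a formal positive charge on N1 and a formal negative charge on N5, the free end. C3 and C8 are the two ends of the three-carbon unit C3, C4, C8.

In the product `CCC[C@@H:3]([CH:4]=[CH2:8])[N:5]=[N+:1]=[N-:9]` the propyl group is still on C3, and C3 now also bears N5. C4 and C8 make a vinyl group, with C8 as its methylene end. The chain now reads N5, N1, N9: N5 is the atom on carbon, N9 is the free end with the formal negative charge, and N1 keeps the formal positive charge in the middle. N5-C3 forms and N9-C8 breaks. C4-C3 drops to a single bond and C8-C4 rises to a double bond.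

The step drawn here, read from left to right, is a [3,3]-sigmatropic shift of an allylic azide (Winstein rearrangement).

The path of these atoms comes next, and two conventions go with it. Barriers are counted from the minimum at the reactant end of the path; unless something else is named they are given in electronic energy, in the gas phase, at B3LYP-D3(BJ)/def2-SVP. The bond orders are of Wiberg's kind, in the IAO basis and the charges are IAO charges.

Four atoms carry the two bonds drawn as forming and breaking: N5 and C3 on one side, N9 and C8 on the other. Where do these four stand at the opening of the stretch? 3% into the stretch of the path in which the bonds change, the electronic energy at B3LYP-D3(BJ)/def2-SVP in the gas phase stands at 9.2 kcal/mol above the minimum at the reactant end of the path; N5-C3 is 2.64 Å long (bond order 0.04), N9-C8 is 1.54 Å long (0.87).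

Where does the transition state lie? The transition state comes at 51% of the stretch of the path in which the bonds change. How far have the bond changes come there? Judged by how far the bond changes have come at the transition state, 50% on average (under 40% early, over 60% late), the transition state is central; the per cent of the stretch says where it lies on the way, which is another measure. And what do N5-C3 and N9-C8 look like at that place? 51% into the stretch of the path in which the bonds change, the electronic energy at B3LYP-D3(BJ)/def2-SVP in the gas phase stands at 23.7 kcal/mol above the minimum at the reactant end of the path; N5-C3 is 2.12 Å long (bond order 0.34), N9-C8 is 2.12 Å long (0.35).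

How high is the barrier? The climb comes out as a barrier of 23.7 kcal/mol in electronic energy above the minimum at the reactant end of the path at B3LYP-D3(BJ)/def2-SVP in the gas phase. Beside it stands a barrier of 26.1 kcal/mol in electronic energy above the minimum at the reactant end of the path at ωB97M-V/def2-TZVP//B3LYP-D3(BJ)/def2-SVP in the gas phase.

The path has a single stage. What do N5-C3 and N9-C8 look like toward the close of the stretch? 98% into the stretch of the path in which the bonds change, the electronic energy at B3LYP-D3(BJ)/def2-SVP in the gas phase stands at 8.1 kcal/mol above the minimum at the reactant end of the path; N5-C3 is 1.55 Å long (bond order 0.85), N9-C8 is 2.70 Å long (0.04). At 98% of that stretch the path is not yet at its end: the energy there lies 7.9 kcal/mol above the minimum at the product end of the path. The calculation gives a 0.2 kcal/mol reaction energy in electronic energy between the minima at the two ends of the path at B3LYP-D3(BJ)/def2-SVP in the gas phase.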